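Two new bonds have to close in this step: which of them has the lead at the transition state? The reaction as drawn is `CC(C)/[CH:9]=[S+:1]/[O-:8].CS[C:4](C)=[CH2:3]>>CS[C@:4]1(C)[O:8][S:1][C@@H:9](C(C)C)[CH2:3]1`. The step drawn here, read from left to right, is a 1,3-dipolar cycloaddition of a sulfine (a thiocarbonyl oxide) to an alkene. This sulfine has two forms, and this step starts from the one with the larger group on carbon across from the oxygen; its barrier and reaction energy count from that form alone. Partner A is `CC(C)/[CH:9]=[S+:1]/[O-:8]`, which bears S1, O8 and C9, and partner B is `[CH2:3]=[C:4](C)SC`, which bears C3 and C4.

What does the drawing alone show? In partner A, C9 carries a hydrogen and an isopropyl group and is double-bonded to S1, which carries the formal positive charge and is joined to O8, which carries the formal negative charge. In partner B, C3 is a methylene end, while C4 carries a methyl group and a methylsulfanyl group. Two bonds form, C9-C3 and O8-C4. C3-C4 drops to a single bond, and C9-S1 drops to a single bond. The product holds a ring of five atoms. The two ends of each partner are plainly different, and the drawing leaves the timing open. Does an intermediate stand between the two bond formations, and does one bond run ahead of the other?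

The path settles the first point: along the path the bonds change in one stage. For the second, a measure of bond change has to be defined. Charges are IAO charges and bond orders are Wiberg bond orders in the IAO basis, at B3LYP-D3(BJ)/def2-SVP. As for the sequence, along the path C9-C3 changes before O8-C4. What does the saddle point itself look like? The optimised structure has lengths of 2.08 Å for C9-C3 and 2.62 Å for O8-C4 at the transition state. The finished ring has C9-C3 measuring 1.54 Å at the product end of the path and O8-C4 measuring 1.41 Å. How far has each new bond come? C9-C3 has covered 45% of the way to its product bond order at the transition state, and O8-C4 has covered 17% of the way to its product bond order. That leaves a direct answer to the opening question: C9-C3 is further along than O8-C4 at the transition state. Where does the whole structure lie between the two ends? The two forming bonds have made 31% of their change in bond order on average at the transition state, and this is an early transition state. What of the bonds already present in the partners? The same structure holds C9-S1 with a bond order of 1.28 at the transition state and C3-C4 with a bond order of 1.46.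

Which partner supplies electrons on the way there? Partner B has given up 0.18 e of charge at the transition state, and partner A has taken up 0.18 e of charge at the transition state.

Only now do energies have a place, and their terms need stating: what follows is electronic energy at ωB97M-V/def2-TZVP on geometries from B3LYP-D3(BJ)/def2-SVP in the gas phase, with each barrier counted from the complex of the two partners, wherever nothing else is named. What does it cost to bend each partner into shape? The electronic distortion energy of partner A at B3LYP-D3(BJ)/def2-SVP in the gas phase, 13.1 kcal/mol, is larger than that of partner B, 8.2 kcal/mol. What does the contact between them return? The calculation gives an electronic interaction energy of -19.1 kcal/mol between the two distorted partners at the transition state at B3LYP-D3(BJ)/def2-SVP in the gas phase. How high, then, is the barrier? The computed path has a 20.2 kcal/mol barrier at ωB97M-V/def2-TZVP//B3LYP-D3(BJ)/def2-SVP in the gas phase, in electronic energy, above the complex of the two partners. Where does the step end? It closes with a reaction energy of -31.9 kcal/mol at ωB97M-V/def2-TZVP//B3LYP-D3(BJ)/def2-SVP in the gas phase, in electronic energy, between the minima at the two ends of the path. This step's numbers are for its endo transition state. Endo and exo go by the alkene's methyl group here, and not by its thioether group.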